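Student: What does it take to close the ring in this reaction?

Tutor: Let us start from the drawing and read each atom as it stands: `CC(=O)[C:6]#[N+:8][O-:3].C[C:1](c1c(F)c(F)c(F)c(F)c1F)=[O:9]>>CC(=O)[C:6]1=[N:8][O:3][C@:1](C)(c2c(F)c(F)c(F)c(F)c2F)[O:9]1`. The step drawn here, read from left to right, is a 1,3-dipolar cycloaddition of a nitrile oxide to a carbonyl group. Partner A is `CC(=O)[C:6]#[N+:8][O-:3]`, which bears O3, C6 and N8, and partner B is `C[C:1](=[O:9])c1c(F)c(F)c(F)c(F)c1F`, which bears C1 and O9.

Look at partner A. C6 carries an acetyl group and is triple-bonded to N8. N8 bears the positive formal charge, and O3, attached to N8, bears the negative one. In partner B, C1 carries a methyl group and a phenyl ring with five fluorine atoms, and it is double-bonded to O9. Two bonds have to form, C6-O9 and O3-C1, and these close a five-membered ring of C6, N8, O3, C1 and O9. No bond breaks in the drawing. The drawn multiplicities change as well: C6-N8 goes from triple to double, and O9-C1 drops to a single bond.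

So the questions line up. How long are the two new bonds at the saddle point? How much of their change in bond order have they made there? What does it cost to reach that point, and where does the step end?

Take the lengths now. The saddle point shows C6-O9 at 1.90 Å and O3-C1 at 2.21 Å at the transition state. For comparison, the finished ring has a C6-O9 distance of 1.36 Å at the product end of the path and an O3-C1 distance of 1.45 Å.

Next come the bond orders, and a word on what they are: the bond orders are of Wiberg's kind, in the IAO basis, at B3LYP-D3(BJ)/def2-SVP. The bond order of O3-C1 at the transition state, 0.26, is smaller than that of C6-O9, 0.36. Measured against the product, C6-O9 has covered 35% of the way to its product bond order at the transition state, and O3-C1 has covered 28% of the way to its product bond order.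

What about the bonds already present in the reactants? At the saddle point the calculation has a C6-N8 bond order of 2.04 at the transition state, an O9-C1 bond order of 1.50 and an N8-O3 bond order of 1.38.

Where does all this place the saddle point between reactants and product? The two forming bonds have made 31% of their change in bond order on average, and the transition state is early. Does anything sit between the two ends of the path? The path has a single stage.

Now the height of that point. The setting, unless another is named: electronic energy, ωB97M-V/def2-TZVP//B3LYP-D3(BJ)/def2-SVP, the gas phase, with a barrier measured from the separated molecules. Level after level on the same structures (the saddle point and the minima on both sides, from B3LYP-D3(BJ)/def2-SVP), the barrier in electronic energy above the separated molecules in the gas phase reads 7.1 kcal/mol at B3LYP-D3(BJ)/def2-SVP, 9.7 kcal/mol at M06-2X/6-31G(d), 14.2 kcal/mol at M06-2X/def2-TZVP, 11.5 kcal/mol at PBE0-D3(BJ)/def2-TZVP and 10.6 kcal/mol at ωB97M-V/def2-TZVP.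

What does it cost to bend each partner into its saddle-point shape, and what comes back when they meet? The electronic distortion energy of partner A at B3LYP-D3(BJ)/def2-SVP in the gas phase, 25.2 kcal/mol, is larger than that of partner B, 5.0 kcal/mol. Put into one balance, the 25.2 kcal/mol of electronic energy to distort partner A, the 5.0 kcal/mol of electronic energy to distort partner B and the electronic interaction energy of -23.1 kcal/mol between them add up to the barrier of 7.1 kcal/mol in electronic energy above the separated molecules at B3LYP-D3(BJ)/def2-SVP in the gas phase.

Which partner gives electrons to which? The frontier orbitals offer two pairings, with a gap of 5.4 eV from the HOMO of partner A to the LUMO of partner B at B3LYP-D3(BJ)/def2-SVP and, the other way round, a gap of 5.2 eV from the HOMO of partner B to the LUMO of partner A at B3LYP-D3(BJ)/def2-SVP.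

Where does the step end? The ring comes out with a reaction energy that comes to -38.6 kcal/mol between the separate, relaxed molecules of the two sides, in electronic energy at ωB97M-V/def2-TZVP//B3LYP-D3(BJ)/def2-SVP in the gas phase.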